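Does `Cl[C:7]#[N+:2][O-:5].COC[C:8]#[N:6]>>COC[c:8]1[o:5][n:2][c:7](Cl)[n:6]1` make C7-N6 and O5-C8, and does it break anything?

As drawn, from left to right, this step is a 1,3-dipolar cycloaddition of a nitrile oxide to a nitrile.

What are the two molecules on the left? `[O-:5][N+:2]#[C:7]Cl` is the nitrile oxide: C7 is triple-bonded to N2, and N2, with a positive formal charge, holds O5, with a negative formal charge. `COC[C:8]#[N:6]` is the nitrile, with C8 triple-bonded to N6.

What stands on the right? `COC[c:8]1[n:6][c:7](Cl)[n:2][o:5]1` is one neutral molecule with a ring of five atoms, running O5, N2, C7, N6, C8.

Which bonds are new, and which are gone? C7-N6 and O5-C8 are the two new bonds, and they close that ring. No bond is gone: C7-N2 and N6-C8 are triple on the left and ring bonds on the right.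

What sits on the ring carbons? C7 carries the chlorine, and C8 carries a methoxymethyl group, on both sides of the arrow.

The geometries come from B3LYP-D3(BJ)/def2-SVP and stay the same at both levels; electronic energies in the gas phase are used throughout; reaction energies are differences between the separate, relaxed molecules of the two sides.

This step's reaction energy reads -63.7 kcal/mol at B3LYP-D3(BJ)/def2-SVP and -58.3 kcal/mol at B3LYP-D3(BJ)/def2-TZVP; that is a shift of +5.4 kcal/mol.

In this class, with 66 steps counted, the median shift is +5.7 kcal/mol, with eight of ten between +4.7 kcal/mol and +6.2 kcal/mol; this step is among those counted and lies inside that span.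

For a further step of this class, the class's rule gives that step's reaction energy at B3LYP-D3(BJ)/def2-TZVP as the one at B3LYP-D3(BJ)/def2-SVP plus 5.7 kcal/mol, give or take 1.0 kcal/mol, that span's farthest reach from its median; the margin is on the shift between the two levels alone, not on how accurate either level is.

For this step the rule yields -63.7 kcal/mol plus 5.7 kcal/mol, that is -58.0 kcal/mol, against -58.3 kcal/mol at B3LYP-D3(BJ)/def2-TZVP; the two values lie 0.3 kcal/mol apart, inside the margin.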